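A: Here is the step as drawn: `c1cccc(C(c2ccccc2)=CCC[N:7]2[C@@H](C[C@H](C2)O)C(O)=O)c1.C=C[CH2:9][Br:5]>>C=C[CH2:9][N@@+:7]1(CCC=C(c2ccccc2)c2ccccc2)C[C@H](O)C[C@H]1C(=O)O.[Br-:5]`. N7 is a ring nitrogen that bears the chain ending in two phenyl groups, and one of its ring neighbours carries the carboxylic acid group. C9 carries the bromine and stands next to the vinyl group.

B: Which bonds change?

A: N7-C9 forms and C9-Br5 breaks.

A: What happens here is an SN2 attack on an alkyl halide by a tertiary amine.

B: What would one expect from these structures alone?

A: The forecaster reasoned that two neutral molecules give a pair of separated charges. It expected the vinyl group to help at C9. It thought the carboxylic acid group might reach the departing bromine and offset much of the cost of that separation.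

B: And the height of the barrier?

A: The forecaster reasoned that joining two molecules into one would add a free-energy cost to the electronic barrier.

B: And the geometry?

A: The forecaster expected a stretched C9-Br5 bond and a well-developed N7-C9 bond. It reasoned that the acid group and the vinyl group would keep the transition state from being extremely late.

B: Now the calculation. What are the two lengths in the reactant and the product?

A: The computation yields C9-Br5 of length 1.96 Å at the path's start, and N7-C9 measuring 1.53 Å at the end of the path.

B: Then the transition state. How long are the two bonds there?

A: The computed structure shows lengths of 1.96 Å for N7-C9 and 2.65 Å for C9-Br5 at the saddle. The guess of 2.12 Å for N7-C9 lay 0.16 Å too long. The guess of 2.48 Å for C9-Br5 came out 0.17 Å too short.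

B: Anything beyond lengths?

A: GFN2-xTB provided both the charges and the Wiberg bond orders. The saddle point has an N7-C9 bond order of 0.38 at the transition state and a C9-Br5 bond order of 0.40.

B: What is the barrier?

A: The coordinates and energies were taken from the neural network potential OrbMol v2. Barriers start from the separated molecules, as gas-phase free energy (Grimme's treatment of low modes, at 298 K and 1 atm), unless noted. This step has a barrier of 39.3 kcal/mol. The blind forecast of 25.0 kcal/mol for the barrier was 14.3 kcal/mol too low. The path began from one starting conformer. The potential was trained to match ωB97M-V in def2-TZVPD.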